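`CC(=O)[N-:2]/[N+:9](C)=[N:6]/C.Cl[C:7]#[CH:1]`

An acetyl group sits on N2 and a methyl group on N6 in `CC(=O)[N-:2]/[N+:9](C)=[N:6]/C.Cl[C:7]#[CH:1]>>CC(=O)[N:2]1[N:9](C)[N:6](C)[CH:1]=[C:7]1Cl`; on the alkyne, chlorine sits on C7 and hydrogen on C1. As drawn, from left to right, this step is a 1,3-dipolar cycloaddition of an azimine to an alkyne.

What lies between the two ends of the azimine? The azimine `C/[N:6]=[N+:9](\C)[N-:2]C(C)=O` is an open chain of three nitrogen atoms, N2, N9 and N6. N9 is the middle atom, carries a methyl group of its own and bears a formal positive charge; N2 bears a formal negative charge. N2 is joined to N9 by a single bond, N9 to N6 by a double bond.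

What does the alkyne `[CH:1]#[C:7]Cl` bring? C1 and C7 are joined by a triple bond, and each of these two carbons is an end of the reacting unit.

Which bonds change? Two bonds form, N6-C1 and N2-C7, each between an end of the azimine and a carbon of the alkyne. N6-N9 drops to a single bond, and C1-C7, triple in the alkyne, is a double bond in the product.

What is made? The product `CC(=O)[N:2]1[C:7](Cl)=[CH:1][N:6](C)[N:9]1C` is a five-membered ring of N2, N9, N6, C1 and C7, and it carries no formal charge on any atom.

Each barrier stands above the separated molecules; all barriers rest on electronic energies from B3LYP-D3(BJ)/def2-SVP; every structure stays as optimised in the gas phase; a solvent model changes the energy alone. From the gas phase to a conductor-like polarizable continuum model of acetonitrile this step's barrier goes from 7.0 kcal/mol to 9.2 kcal/mol, a shift of +2.2 kcal/mol with the change of medium. Looking at all 406 counted steps of this class, the shift of the barrier has +3.6 kcal/mol as its median and +1.4 kcal/mol to +5.9 kcal/mol as the span of eight in ten; this step belongs to those counted and lies within that span. Where a further step of this class comes in, add 3.6 kcal/mol to the value in the gas phase, and the result estimates that step's barrier in the conductor-like model of acetonitrile, in most cases within 2.3 kcal/mol (so far does the span reach from its median); no error of a continuum model is in that margin, only the spread of the shift; the margin of this class is larger than half of its median shift (2.3 kcal/mol against 3.6 kcal/mol): in eight of ten counted steps the barrier shifts the same way, by +1.4 kcal/mol at one end and +5.9 kcal/mol at the other. Carried out on this step, the rule gives 7.0 kcal/mol plus 3.6 kcal/mol, that is 10.6 kcal/mol, while the conductor-like model of acetonitrile gives 9.2 kcal/mol, and that leaves 1.4 kcal/mol, inside the margin; had nothing been added, 2.2 kcal/mol would lie between the two.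

How often such an estimate holds was counted on some computed cases of the class; for further cases it may hold less often.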